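How far have the two new bonds of this ring come by the time the step reaches its saddle point? The drawing is the place to begin: `C[C:7]#[N+:6][CH2-:2].[CH2:9]=[O:5]>>C[C:7]1=[N:6][CH2:2][O:5][CH2:9]1`. The step drawn here, read from left to right, is a 1,3-dipolar cycloaddition of a nitrile ylide to a carbonyl group. Partner A is `[CH2-:2][N+:6]#[C:7]C`, which bears C2, N6 and C7, and partner B is `[CH2:9]=[O:5]`, which bears O5 and C9. In partner A, C7 bears a methyl group and is triply bonded to N6, which carries the formal positive charge, while C2 is a methylene end with the formal negative charge. Partner B consists of the double bond C9-O5 with hydrogen on the carbon. The product is a five-membered ring. Two bonds form, C7-C9 and C2-O5. C9-O5 drops to a single bond, and N6-C7 drops from a triple to a double bond. The drawing settles which atoms connect, and it leaves the rest open. How long is each forming bond at the saddle point, and how much bond order has it gained? Which partner gives electrons? What does it cost to bend each partner into shape? How high is the barrier, and where does the step end?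

By bond order is meant the Wiberg bond order in the IAO basis, by charge the IAO charge, at B3LYP-D3(BJ)/def2-SVP. Geometry comes next. The optimised structure has lengths of 2.15 Å for C7-C9 and 2.55 Å for C2-O5 at the transition state. For comparison, the product has C7-C9 measuring 1.52 Å at the product end of the path and C2-O5 measuring 1.43 Å. Lengths alone leave the question of bonding open, so bond orders are needed. The calculation finds C7-C9 with a bond order of 0.34 at the transition state and C2-O5 with a bond order of 0.14. Set against the whole path, C7-C9 has made 28% of its change in bond order, and C2-O5 has made 12% of its change in bond order. On average the two forming bonds stand at 20% of their change in bond order, and the saddle point is early. What of the bonds already in place? The same structure has C9-O5 with a bond order of 1.68 at the transition state and C2-N6 with a bond order of 1.59.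

Now the electrons. Partner A has given up 0.27 e of charge at the transition state, and partner B has taken up 0.27 e of charge at the transition state. Within partner B, the oxygen appears as O5 with a charge of -0.39 e at the reactant end of the path and as O5 with a charge of -0.48 e at the transition state.

The question of cost needs energies. What follows is free energy (harmonic, 1 atm) at ωB97M-V/def2-TZVP on geometries from B3LYP-D3(BJ)/def2-SVP in the gas phase wherever nothing else is named, with each barrier counted from the complex of the two partners. The electronic distortion energy of partner A at B3LYP-D3(BJ)/def2-SVP in the gas phase, 7.2 kcal/mol, is larger than that of partner B, 4.1 kcal/mol. The contact of the two brings an electronic interaction energy of -16.2 kcal/mol between the two distorted partners at the transition state at B3LYP-D3(BJ)/def2-SVP in the gas phase.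

How high is the climb, then, and is there any stop along the way? The path runs in one stage, with a barrier of 4.8 kcal/mol in free energy (harmonic, 1 atm) above the complex of the two partners at ωB97M-V/def2-TZVP//B3LYP-D3(BJ)/def2-SVP in the gas phase. Where does it end? The calculation closes the path with a reaction energy in free energy (harmonic, 1 atm) between the minima at the two ends of the path at ωB97M-V/def2-TZVP//B3LYP-D3(BJ)/def2-SVP in the gas phase that comes to -54.4 kcal/mol.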